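`COC(=O)[C:4](C#N)=[N+:7]=[N-:6].N#C[CH:2]=[CH2:5]`

On seeing the two structures, the forecaster thought of a dipolar cycloaddition that closes a ring in a single event. The forecaster reasoned that the ester group and the cyano group on C4 pull electron density out of the diazo unit. It reasoned that the alkene, with its own cyano group on C2, is short of electrons as well. With both molecules alike in this respect, neither pairing of frontier orbitals was expected to help much, and the loss of free motion on joining two molecules was expected to add to the free energy of activation. From this the forecaster concluded that the barrier should be fairly high for a cycloaddition. On the geometry, the forecaster argued that the carbon-carbon bond would be long at the saddle point, since it joins C4 with its two substituents to the alkene. The forecaster mistook the terminal nitrogen for the nucleophilic end of the dipole, which in a diazo compound is the carbon, and it reasoned that the nitrogen-carbon bond would therefore be the shorter of the two contacts. The forecaster assumed a diazo unit only partly bent and an alkene still largely planar, so it judged that the transition state would be early.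

The drawn structures fix the bookkeeping. As for the names used from here on, partner A is `COC(=O)[C:4](C#N)=[N+:7]=[N-:6]`, which bears C4, N6 and N7, and partner B is `[CH2:5]=[CH:2]C#N`, which bears C2 and C5. C4-C5 forms and N6-C2 forms, and the product `COC(=O)[C@@:4]1(C#N)[CH2:5][C@@H:2](C#N)[N:6]=[N:7]1` holds a ring of five atoms made of C4, N7, N6, C2 and C5. The reacting atoms at the transition state likewise form a ring of five atoms, with the ester carbonyl group in the s-trans arrangement relative to the reacting C4-N7 double bond.

The question of geometry comes before that of energy. The optimised saddle point, marked by a single imaginary frequency of 465i cm-1, has C4-C5 at 2.10 Å at the transition state. For this carbon-carbon contact, the forecast of 2.50 Å for C4-C5 was 0.40 Å too long. The other contact of the same structure shows N6-C2 at 2.23 Å. The forecast of 2.20 Å for N6-C2 was 0.03 Å too short, which counts as a hit. The guess that the nitrogen-carbon contact would be the shorter of the two, however, does not hold. At the far end of the path the ring has C4-C5 at 1.55 Å at the product end of the path and N6-C2 at 1.51 Å.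

How far the bonding itself has changed is a matter of bond orders; the bond orders are of Wiberg's kind, in the IAO basis and the charges are IAO charges, at B3LYP-D3(BJ)/def2-SVP. In these terms C4-C5 has covered 45% of the way to its product bond order at the transition state, and N6-C2 has covered 35% of the way to its product bond order. The calculation adds that on average the two forming bonds stand at 40% of their change in bond order, with a synchronicity of 0.88 at the transition state. Regarding the course of the path, along the path the bonds change in one stage. Concerning the position of the saddle point along that path, the blind forecast that the transition state would be early does not hold: the transition state is central.

The orbitals of the separate molecules bear on the pairing question: the gap from the HOMO of partner A to the LUMO of partner B at B3LYP-D3(BJ)/def2-SVP, 5.7 eV, is larger than the gap from the HOMO of partner B to the LUMO of partner A at B3LYP-D3(BJ)/def2-SVP, 5.1 eV. At the saddle point itself, partner A has given up 0.06 e of charge at the transition state.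

What remains is the height of the climb and the energy of the ring once closed. To state the convention, what follows is free energy (low modes after Grimme, 1 M) at ωB97M-V/def2-TZVP on geometries from B3LYP-D3(BJ)/def2-SVP in the gas phase wherever nothing else is named, with each barrier counted from the separated molecules. Ring closure comes with a reaction energy in free energy (low modes after Grimme, 1 M) between the separate, relaxed molecules of the two sides at ωB97M-V/def2-TZVP//B3LYP-D3(BJ)/def2-SVP in the gas phase that comes to -7.8 kcal/mol. The saddle point stands at a barrier in free energy (low modes after Grimme, 1 M) above the separated molecules at ωB97M-V/def2-TZVP//B3LYP-D3(BJ)/def2-SVP in the gas phase that comes to 32.8 kcal/mol. Set against that value, the blind forecast of 23.0 kcal/mol for the barrier in free energy (low modes after Grimme, 1 M) above the separated molecules at ωB97M-V/def2-TZVP//B3LYP-D3(BJ)/def2-SVP in the gas phase was 9.8 kcal/mol too low.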